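In `[CH2:1]=[N+:3]=[N-:8]` the methylene carbon C1 is bonded to the central nitrogen N3, which carries the formal positive charge, and N3 is bonded to the terminal nitrogen N8, which carries the formal negative charge. In `[CH2:5]=[C:7](C)C(C)=O` the alkene carbon C7 bears a methyl group and an acetyl group, while its neighbour C5 is an unsubstituted methylene end. The labelled reaction is `[CH2:1]=[N+:3]=[N-:8].CC(=O)[C:7](C)=[CH2:5]>>CC(=O)[C@@:7]1(C)[CH2:1][N:3]=[N:8][CH2:5]1`. Two bonds form: C1-C7 is a new bond to the substituted alkene carbon, and N8-C5 is a new bond to the methylene end. As drawn, C1-N3 drops to a single bond and C7-C5 drops to a single bond, and N3 and N8 are both drawn neutral in `CC(=O)[C:7]1(C)[CH2:1][N:3]=[N:8][CH2:5]1`. The product therefore contains a ring of five atoms, in which C7 has become a quaternary carbon that keeps its methyl and acetyl groups. At the saddle point the reacting atoms form a ring of five atoms, and the acetyl carbonyl group is s-trans to the reacting C7-C5 double bond. The saddle point and the minima on both sides were optimised at B3LYP-D3(BJ)/def2-SVP in the gas phase; every other level enters as a single point on those geometries. How high is the barrier of this step, and what does the ring closure return? For what comes next, energies are given in electronic energy at B3LYP-D3(BJ)/def2-SVP in the gas phase, unless something else is named, and a barrier is counted from the separated molecules. At the geometry's own level the calculation finds an 11.5 kcal/mol barrier in electronic energy above the separated molecules at B3LYP-D3(BJ)/def2-SVP in the gas phase. The step as a whole has a reaction energy of -29.4 kcal/mol in electronic energy between the separate, relaxed molecules of the two sides at B3LYP-D3(BJ)/def2-SVP in the gas phase. What do the other levels make of the same saddle point? The basis sets come next, with the name of the functional kept. One of them yields a 9.6 kcal/mol barrier in electronic energy above the separated molecules at B3LYP-D3(BJ)/6-31G(d)//B3LYP-D3(BJ)/def2-SVP in the gas phase. As for the shift, set against B3LYP-D3(BJ)/def2-SVP, B3LYP-D3(BJ)/6-31G(d)//B3LYP-D3(BJ)/def2-SVP lowers the barrier, counted from the separated molecules, by 1.8 kcal/mol, both in electronic energy in the gas phase. Its companion number is a reaction energy of -33.4 kcal/mol in electronic energy between the separate, relaxed molecules of the two sides at B3LYP-D3(BJ)/6-31G(d)//B3LYP-D3(BJ)/def2-SVP in the gas phase. The other basis set leads to a 13.8 kcal/mol barrier in electronic energy above the separated molecules at B3LYP-D3(BJ)/def2-TZVP//B3LYP-D3(BJ)/def2-SVP in the gas phase. Here set against B3LYP-D3(BJ)/def2-SVP, B3LYP-D3(BJ)/def2-TZVP//B3LYP-D3(BJ)/def2-SVP raises the barrier, counted from the separated molecules, by 2.3 kcal/mol, both in electronic energy in the gas phase. For the two sides of the step this single point returns a reaction energy of -25.2 kcal/mol in electronic energy between the separate, relaxed molecules of the two sides at B3LYP-D3(BJ)/def2-TZVP//B3LYP-D3(BJ)/def2-SVP in the gas phase. Two levels with other functionals remain. For one of them the result is a 10.3 kcal/mol barrier in electronic energy above the separated molecules at PBE0-D3(BJ)/def2-SVP//B3LYP-D3(BJ)/def2-SVP in the gas phase. In this case set against B3LYP-D3(BJ)/def2-SVP, PBE0-D3(BJ)/def2-SVP//B3LYP-D3(BJ)/def2-SVP lowers the barrier, counted from the separated molecules, by 1.1 kcal/mol, both in electronic energy in the gas phase. It comes with a reaction energy of -38.0 kcal/mol in electronic energy between the separate, relaxed molecules of the two sides at PBE0-D3(BJ)/def2-SVP//B3LYP-D3(BJ)/def2-SVP in the gas phase. The remaining single point has a 16.0 kcal/mol barrier in electronic energy above the separated molecules at M06-2X/def2-TZVP//B3LYP-D3(BJ)/def2-SVP in the gas phase. For this one, set against B3LYP-D3(BJ)/def2-SVP, M06-2X/def2-TZVP//B3LYP-D3(BJ)/def2-SVP raises the barrier, counted from the separated molecules, by 4.5 kcal/mol, both in electronic energy in the gas phase. The ring closure is computed there with a reaction energy of -31.5 kcal/mol in electronic energy between the separate, relaxed molecules of the two sides at M06-2X/def2-TZVP//B3LYP-D3(BJ)/def2-SVP in the gas phase.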